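Let us start with the bonds in `O=[c:9]1[o:1][n:3][c:2](-[c:7]2ccc(-c3ccccc3)o2)[o:8]1>>O=[C:9]=[O:1].c1ccc(-c2cc[c:7]([N:3]=[C:2]=[O:8])o2)cc1`: C7-N3 forms, while C7-C2, N3-O1 and C9-O8 break. We read the reactant as a five-membered ring. Going round it, C9 carries the exocyclic oxygen and is bonded to O1 and O8, O1 is bonded to N3, N3 to C2, and C2 to O8. C2 also carries a furan ring through C7, and that furan bears a phenyl group. On the product side we see C7 bonded to N3, and N3, C2 and O8 are linked by double bonds. C9 leaves with O1 and its exocyclic oxygen. O1-C9 rises to a double bond, and C2-O8 rises to a double bond. The step drawn here, read from left to right, is a loss of carbon dioxide from a dioxazolone to an isocyanate (the Lossen type).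

The saddle point and the minima on both sides come from optimisation at B3LYP-D3(BJ)/def2-SVP, and every other level we quote is a single point on those structures. What does the move to each of those levels do to the barrier? And how high is the barrier at each of them? One convention before any energy goes on the board: the level is B3LYP-D3(BJ)/def2-SVP in the gas phase and the energies are given in electronic energy, unless something else is named; a barrier is counted from the reactant at its lowest located minimum.

We begin with the two levels that share a functional and differ in basis set. For the first of them, in electronic energy in the gas phase, the change from B3LYP-D3(BJ)/def2-SVP to M06-2X/6-31G(d)//B3LYP-D3(BJ)/def2-SVP raises the barrier, counted from the reactant at its lowest located minimum, by 10.8 kcal/mol. For the second, in electronic energy in the gas phase, the change from B3LYP-D3(BJ)/def2-SVP to M06-2X/6-311+G(d,p)//B3LYP-D3(BJ)/def2-SVP raises the barrier, counted from the reactant at its lowest located minimum, by 5.9 kcal/mol. The remaining two levels share a basis set and differ in functional. With the first of this pair, in electronic energy in the gas phase, the change from B3LYP-D3(BJ)/def2-SVP to PBE0-D3(BJ)/def2-TZVP//B3LYP-D3(BJ)/def2-SVP raises the barrier, counted from the reactant at its lowest located minimum, by 4.4 kcal/mol. With the second, in electronic energy in the gas phase, the change from B3LYP-D3(BJ)/def2-SVP to ωB97X-D/def2-TZVP//B3LYP-D3(BJ)/def2-SVP raises the barrier, counted from the reactant at its lowest located minimum, by 4.8 kcal/mol.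

Now we write up the barriers themselves, in the same order. At the head of the column the calculation gives a barrier of 39.5 kcal/mol in electronic energy above the reactant at its lowest located minimum at B3LYP-D3(BJ)/def2-SVP in the gas phase. Beneath it we write a barrier of 50.3 kcal/mol in electronic energy above the reactant at its lowest located minimum at M06-2X/6-31G(d)//B3LYP-D3(BJ)/def2-SVP in the gas phase. The next line carries a barrier of 45.4 kcal/mol in electronic energy above the reactant at its lowest located minimum at M06-2X/6-311+G(d,p)//B3LYP-D3(BJ)/def2-SVP in the gas phase. Then comes a barrier of 43.9 kcal/mol in electronic energy above the reactant at its lowest located minimum at PBE0-D3(BJ)/def2-TZVP//B3LYP-D3(BJ)/def2-SVP in the gas phase. The column closes with a barrier of 44.3 kcal/mol in electronic energy above the reactant at its lowest located minimum at ωB97X-D/def2-TZVP//B3LYP-D3(BJ)/def2-SVP in the gas phase.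

One question is still open: what separates the two ends of the step, the ring on the left and the two molecules on the right? We take the levels in the same order again. The computed starting entry is a reaction energy of -42.5 kcal/mol in electronic energy between the separate, relaxed molecules of the two sides at B3LYP-D3(BJ)/def2-SVP in the gas phase. Beneath it stands a reaction energy of -34.1 kcal/mol in electronic energy between the separate, relaxed molecules of the two sides at M06-2X/6-31G(d)//B3LYP-D3(BJ)/def2-SVP in the gas phase. The next line carries a reaction energy of -43.3 kcal/mol in electronic energy between the separate, relaxed molecules of the two sides at M06-2X/6-311+G(d,p)//B3LYP-D3(BJ)/def2-SVP in the gas phase. Then comes a reaction energy of -37.8 kcal/mol in electronic energy between the separate, relaxed molecules of the two sides at PBE0-D3(BJ)/def2-TZVP//B3LYP-D3(BJ)/def2-SVP in the gas phase. The board closes with a reaction energy of -43.6 kcal/mol in electronic energy between the separate, relaxed molecules of the two sides at ωB97X-D/def2-TZVP//B3LYP-D3(BJ)/def2-SVP in the gas phase.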